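On seeing `C[C@H:3]1[CH2:4][O:5][C@@H](C)C1` and its product `[CH-:4]=[O+:5][C@@H](C)C[CH2:3]C`, the forecaster thought of the step run backwards. It reasoned that the reverse process would be the insertion of a divalent carbon into a bond to hydrogen, and that such an insertion should need only a small push. The forecaster concluded that the forward barrier should amount to the whole energy cost of the ring opening plus that small reverse barrier. The forecaster argued that a lone pair on O5 would stabilise the divalent C4, that the methyl group on C3 would help the receiving carbon, and that opening the five-membered ring would give some further relief. Even with these aids, the forecaster judged that giving up a carbon-carbon bond for a divalent carbon would be costly.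

The drawn structures fix what has to happen. In the labelled reaction `C[C@H]1C[C@@H:3](C)[CH2:4][O:5]1>>C[C@@H](C[CH2:3]C)[O+:5]=[CH-:4]`, C4 is the ring carbon next to O5 and carries H4. C3 is its neighbour in the ring and carries a methyl group. C3-C4 breaks and the ring opens. C4-H4 breaks, and C3-H4 forms. The three reacting atoms, C3, C4 and H4, make up a ring of three at the transition state. In the product C4 keeps one hydrogen and its link to O5.

On the geometry, the forecaster reasoned that an early transition state for the reverse insertion would mean a late one for the forward step. It expected C3-C4 to be largely broken at the saddle point. It also expected H4 to sit between the two carbons, with C4-H4 already stretched.

The calculation starts from C3-C4 measuring 1.54 Å at the reactant end of the path and C4-H4 measuring 1.11 Å. At the saddle point it gives lengths of 1.36 Å for C3-H4 and 1.26 Å for C4-H4 and 2.26 Å for C3-C4 at the transition state. Length alone does not tell how much bonding is left, and bond orders are the next thing to consult; here the bond orders are of Wiberg's kind, in the IAO basis and the charges are IAO charges, at B3LYP-D3(BJ)/def2-SVP. The calculation gives a bond order of 0.47 for C3-C4 at the transition state, a bond order of 0.56 for C4-H4 and a bond order of 0.38 for C3-H4. For the link to oxygen it gives a bond order of 1.19 for C4-O5. Expressed as progress, the three forming and breaking bonds have made 45% of their change in bond order on average. As for the course of the path, along the path the bonds change in one stage, and the calculation gives a synchronicity of 0.91 at the transition state.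

The charges at the reacting carbon can be followed as well. The calculation gives a charge of -0.03 e on C4 at the reactant end of the path and a charge of -0.19 e on C4 at the transition state.

The question of height remains. For the energies, barriers are counted from the minimum at the reactant end of the path; unless something else is named they are given in electronic energy, in the gas phase, at ωB97M-V/def2-TZVP//B3LYP-D3(BJ)/def2-SVP. The calculation gives a reaction energy of 65.2 kcal/mol in electronic energy between the minima at the two ends of the path at ωB97M-V/def2-TZVP//B3LYP-D3(BJ)/def2-SVP in the gas phase. For the climb to the saddle point, the same saddle point gives a barrier in electronic energy above the minimum at the reactant end of the path in the gas phase of 81.6 kcal/mol at B3LYP-D3(BJ)/def2-SVP, 84.7 kcal/mol at M06-2X/def2-TZVP and 84.5 kcal/mol at ωB97M-V/def2-TZVP.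

The verdicts can now be taken item by item. On the ring bond, the blind forecast of 2.25 Å for C3-C4 at the transition state came out 0.01 Å too short, which counts as a hit. On the bond that releases the hydrogen, the forecast of 1.35 Å for C4-H4 came out 0.09 Å too long, which counts as a hit. On the place of the saddle point along the path, the blind forecast that the transition state would be late does not hold: the transition state is central. On the height, the blind forecast of 76.0 kcal/mol for the barrier in electronic energy above the minimum at the reactant end of the path at ωB97M-V/def2-TZVP//B3LYP-D3(BJ)/def2-SVP in the gas phase came out 8.5 kcal/mol too low.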